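The reacting atoms of `N[CH2:6][O:3][CH:1]=O>>N[CH:6]=[O:3].O=[CH2:1]` carry, as drawn, an amino group on C6 and a doubly bonded oxygen on C1, with the single oxygen O3 between the two carbons. The class of this step gathers steps that start from one molecule, drawn from two public data sets and recomputed at one level, in each of which, as here, a carbon-hydrogen bond forms, a carbon-hydrogen bond breaks, a carbon-oxygen bond breaks and a carbon-oxygen single bond becomes a double bond. In the steps of one class the same bonds change and the same ones share an atom; the members have at most 9 non-hydrogen atoms.

The one starting molecule, `N[CH2:6][O:3][CH:1]=O`, is aminomethyl formate, a formate ester built on a methylene carbon that holds an amino group. C6 is that methylene carbon: it bears two hydrogens, H6 among them, besides the nitrogen and O3. C1 is the formyl carbon, and it bears one hydrogen besides its two oxygens. C1 and C6 are joined through O3 alone, and no bond links them directly. No atom on either side of the reaction carries a formal charge. Four bonds change, all of them among C1, O3, C6 and H6. At the saddle point these reacting atoms form a ring of four atoms. C6-H6 breaks, and C1-O3 breaks, which parts the one molecule into two. The new bond C1-H6 forms on the formyl carbon, leaving formaldehyde, `O=[CH2:1]`, with two hydrogens on C1. C6-O3 rises to a double bond, leaving formamide, `N[CH:6]=[O:3]`, with the amino group and one hydrogen on C6.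

One level throughout, B3LYP-D3(BJ)/def2-SVP, geometries and harmonic frequencies included; 298.15 K, an ideal gas at 1 atm; in this class one molecule passes through the saddle point; each barrier is taken from the minimum at the reactant end of the path. Three terms lead from the electronic barrier to the free energy of activation: zero-point energy, thermal enthalpy, and minus the temperature times the entropy, each as a change. The electronic barrier of this step, 58.0 kcal/mol, becomes 55.5 kcal/mol in free energy: the correction amounts to -2.5 kcal/mol. Among 63 steps of this class the correction runs from -5.7 kcal/mol to -2.8 kcal/mol in four cases of five, with -4.1 kcal/mol as its median; the step told here lies over that range. The rule to carry over: electronic barrier less 4.1 kcal/mol gives the barrier in free energy, within 1.6 kcal/mol for at least four in five counted steps. Here: 58.0 kcal/mol less 4.1 kcal/mol leaves 53.9 kcal/mol, against 55.5 kcal/mol computed: 1.6 kcal/mol apart, inside the margin; the margin is the longer of that range's two sides from the median, so a step beyond the end nearer the median can still lie inside it.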